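A: The bonds to make and break stand in this drawing: `CC[C@H:7](C[Si](C)(C)C)[C:8](=O)[N:1]=[N+:9]=[N-:2]>>CC[C@H:7](C[Si](C)(C)C)[N:1]=[C:8]=O.[N:9]#[N:2]`. C7-N1 is the new bond, while C7-C8 and N1-N9 are lost.

B: So C7, with its ethyl group and its trimethylsilylmethyl group, leaves C8 and ends up on N1, and N9 and N2 depart as a nitrogen molecule?

A: Yes. The step drawn here, read from left to right, is a Curtius rearrangement.

B: Which other bonds change in the drawing?

A: C8-N1 rises to a double bond. N9-N2 is drawn as a triple bond on the right.

B: And where do the structures come from?

A: The saddle point and the minima on both sides were optimised at B3LYP-D3(BJ)/def2-SVP in gas phase. Every other level here is a single point on those geometries.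

B: Then two questions stay open. How high is the barrier at that level? What does each other level do to it?

A: Energies are given in electronic energy at B3LYP-D3(BJ)/def2-SVP in the gas phase, unless something else is named, and a barrier is counted from the reactant at its lowest located minimum.

B: Start with the shifts. What does the dispersion term do?

A: At B3LYP-D3(BJ)/def2-SVP, in electronic energy, the D3(BJ) dispersion term moves the barrier, counted from the reactant at its lowest located minimum, by 0.6 kcal/mol, which counts as about the same.

B: And B3LYP-D3(BJ)/6-31G(d)?

A: Set against B3LYP-D3(BJ)/def2-SVP, B3LYP-D3(BJ)/6-31G(d)//B3LYP-D3(BJ)/def2-SVP lowers the barrier, counted from the reactant at its lowest located minimum, by 4.5 kcal/mol, both in electronic energy in the gas phase.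

B: And ωB97X-D/def2-SVP?

A: Set against B3LYP-D3(BJ)/def2-SVP, ωB97X-D/def2-SVP//B3LYP-D3(BJ)/def2-SVP raises the barrier, counted from the reactant at its lowest located minimum, by 2.8 kcal/mol, both in electronic energy in the gas phase.

B: And the other two, ωB97X-D/def2-TZVP and ωB97X-D/6-311+G(d,p)?

A: Set against B3LYP-D3(BJ)/def2-SVP, ωB97X-D/def2-TZVP//B3LYP-D3(BJ)/def2-SVP lowers the barrier, counted from the reactant at its lowest located minimum, by 2.7 kcal/mol, both in electronic energy in the gas phase. For the second, set against B3LYP-D3(BJ)/def2-SVP, ωB97X-D/6-311+G(d,p)//B3LYP-D3(BJ)/def2-SVP lowers the barrier, counted from the reactant at its lowest located minimum, by 3.8 kcal/mol, both in electronic energy in the gas phase.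

B: Now the barriers themselves, in the same order.

A: The calculation gives a barrier in electronic energy above the reactant at its lowest located minimum at B3LYP-D3(BJ)/def2-SVP in the gas phase that comes to 34.5 kcal/mol. Next comes a barrier in electronic energy above the reactant at its lowest located minimum at B3LYP/def2-SVP//B3LYP-D3(BJ)/def2-SVP in the gas phase that comes to 33.9 kcal/mol. Then there is a barrier in electronic energy above the reactant at its lowest located minimum at B3LYP-D3(BJ)/6-31G(d)//B3LYP-D3(BJ)/def2-SVP in the gas phase that comes to 30.0 kcal/mol.

B: And the three remaining levels?

A: They give a barrier in electronic energy above the reactant at its lowest located minimum at ωB97X-D/def2-SVP//B3LYP-D3(BJ)/def2-SVP in the gas phase that comes to 37.3 kcal/mol. Then comes a barrier in electronic energy above the reactant at its lowest located minimum at ωB97X-D/def2-TZVP//B3LYP-D3(BJ)/def2-SVP in the gas phase that comes to 31.7 kcal/mol. Finally there is a barrier in electronic energy above the reactant at its lowest located minimum at ωB97X-D/6-311+G(d,p)//B3LYP-D3(BJ)/def2-SVP in the gas phase that comes to 30.7 kcal/mol.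

B: Now the reaction energies, in that order too.

A: The step has a -44.4 kcal/mol reaction energy in electronic energy between the separate, relaxed molecules of the two sides at B3LYP-D3(BJ)/def2-SVP in the gas phase. Next comes a -48.5 kcal/mol reaction energy in electronic energy between the separate, relaxed molecules of the two sides at B3LYP/def2-SVP//B3LYP-D3(BJ)/def2-SVP in the gas phase. Then there is a -45.2 kcal/mol reaction energy in electronic energy between the separate, relaxed molecules of the two sides at B3LYP-D3(BJ)/6-31G(d)//B3LYP-D3(BJ)/def2-SVP in the gas phase. After that stands a -46.4 kcal/mol reaction energy in electronic energy between the separate, relaxed molecules of the two sides at ωB97X-D/def2-SVP//B3LYP-D3(BJ)/def2-SVP in the gas phase. Then comes a -50.9 kcal/mol reaction energy in electronic energy between the separate, relaxed molecules of the two sides at ωB97X-D/def2-TZVP//B3LYP-D3(BJ)/def2-SVP in the gas phase. Finally there is a -51.2 kcal/mol reaction energy in electronic energy between the separate, relaxed molecules of the two sides at ωB97X-D/6-311+G(d,p)//B3LYP-D3(BJ)/def2-SVP in the gas phase.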